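Start with the groups on the reacting atoms in `CC(C)=[N:8][O:4][CH3:7]>>CC(C)=[N+:8]([O-:4])[CH3:7]`: the methyl carbon C7 sits on oxygen O4, O4 sits on nitrogen N8, and N8 is tied by a double bond to a carbon that carries two methyl groups. The class of this step gathers steps that start from one molecule, drawn from two public data sets and recomputed alike, in each of which, as here, a carbon-nitrogen bond forms and a carbon-oxygen bond breaks. In the steps of one class the same bonds change and the same ones share an atom; the members have at most 10 non-hydrogen atoms.

The left side is the methyl oxime ether of acetone, an open chain with every atom uncharged as drawn. The reacting atoms are joined as a chain, C7 to O4 to N8, so C7 and N8 share O4 as a neighbour and have no bond between them at the start. The C7-O4 bond breaks and the C7-N8 bond forms, which carries the methyl group from oxygen over to its neighbouring nitrogen. No reagent, catalyst or counterion appears on either side of the arrow; one neutral molecule gives one neutral molecule. The product is the nitrone of acetone with that methyl group on nitrogen: N8, now bonded to two carbons and to O4, carries a formal positive charge, and O4, with N8 as its only neighbour, carries a formal negative charge.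

On geometries from B3LYP-D3(BJ)/def2-SVP throughout: electronic energies in the gas phase, with barriers from the minimum at the reactant end of the path. 78.9 kcal/mol at M06-2X/def2-TZVP, 76.7 kcal/mol at ωB97M-V/def2-TZVP: this step's barrier moves by -2.2 kcal/mol between the two. Eight of ten of the 120 steps of its class computed alike show a move between -3.1 kcal/mol and -0.2 kcal/mol, with a median of -2.3 kcal/mol: this step lies inside that span. Add the class's median to a barrier at M06-2X/def2-TZVP: in eight of ten or more of these steps the sum lay within 2.1 kcal/mol of the barrier at ωB97M-V/def2-TZVP; on a next step of the class allow for as much. This step's own barriers, 78.9 kcal/mol at M06-2X/def2-TZVP and 76.7 kcal/mol at ωB97M-V/def2-TZVP, differ by 2.2 kcal/mol; once the median is added the distance is 0.1 kcal/mol (the sum: 76.6 kcal/mol): within the allowance. This step is itself among the 120 steps counted.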